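In the nitrone `C/[CH:1]=[N+:6](/C)[O-:3]`, C1 carries a methyl group and a hydrogen, N6 carries a methyl group, and O3 bears the negative formal charge. In the alkyne `COC(=O)C[C:2]#[C:4]C`, C4 carries a methyl group and C2 carries a methylene that bears the methyl ester group. The step as drawn is `C/[CH:1]=[N+:6](/C)[O-:3].COC(=O)C[C:2]#[C:4]C>>COC(=O)C[C:2]1=[C:4](C)[O:3][N:6](C)[C@H:1]1C`. As drawn, from left to right, this step is a 1,3-dipolar cycloaddition of a nitrone to an alkyne. The new bonds C1-C2 and O3-C4 close a five-membered ring in the product, and C1-N6 drops to a single bond.

From these structures one would expect no strong electronic matching to lower the barrier. The forecaster reasoned that the methylene insulates the ester group from the alkyne, leaving only a weak inductive pull. The bending of the linear alkyne should add to the cost. The forecaster judged that the barrier would receive no special help from polarization. The reaction energy should be strongly favourable. The forecaster reasoned that two pi bonds would be traded for two new sigma bonds, and it expected the loss of the triple bond to make the step more favourable still.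

For the numbers, here the level is ωB97M-V/def2-TZVP//B3LYP-D3(BJ)/def2-SVP in the gas phase, energies are told in electronic energy and a barrier is measured from the separated molecules, save where something else is named. The calculation gives a 13.3 kcal/mol barrier at ωB97M-V/def2-TZVP//B3LYP-D3(BJ)/def2-SVP in the gas phase, in electronic energy, above the separated molecules. On the height of that climb, the blind forecast of 21.0 kcal/mol for the barrier in electronic energy above the separated molecules at ωB97M-V/def2-TZVP//B3LYP-D3(BJ)/def2-SVP in the gas phase proved 7.7 kcal/mol too high.

The same saddle point carries a different number in each kind of energy. Zero-point energy brings a 14.9 kcal/mol barrier at ωB97M-V/def2-TZVP//B3LYP-D3(BJ)/def2-SVP in the gas phase, in electronic energy with zero-point energy, above the separated molecules. The enthalpy of activation is the heat content of the saddle point minus that of the starting molecules, with thermal motion included. Enthalpy gives a 14.1 kcal/mol barrier at ωB97M-V/def2-TZVP//B3LYP-D3(BJ)/def2-SVP in the gas phase, in enthalpy, above the separated molecules. The harmonic treatment of free energy yields a 29.3 kcal/mol barrier at ωB97M-V/def2-TZVP//B3LYP-D3(BJ)/def2-SVP in the gas phase, in free energy (harmonic, 1 atm), above the separated molecules. Handling the low modes after Grimme leads to a 29.1 kcal/mol barrier at ωB97M-V/def2-TZVP//B3LYP-D3(BJ)/def2-SVP in the gas phase, in free energy (low modes after Grimme, 1 atm), above the separated molecules. A change of standard state in the harmonic treatment brings a 27.4 kcal/mol barrier at ωB97M-V/def2-TZVP//B3LYP-D3(BJ)/def2-SVP in the gas phase, in free energy (harmonic, 1 M), above the separated molecules. The same change with the Grimme treatment brings a 27.2 kcal/mol barrier at ωB97M-V/def2-TZVP//B3LYP-D3(BJ)/def2-SVP in the gas phase, in free energy (low modes after Grimme, 1 M), above the separated molecules.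

The starting point of the count can change too. The calculation finds a 22.3 kcal/mol barrier at ωB97M-V/def2-TZVP//B3LYP-D3(BJ)/def2-SVP in the gas phase, in electronic energy, above the complex of the two partners. The other kinds of energy follow with a 22.5 kcal/mol barrier at ωB97M-V/def2-TZVP//B3LYP-D3(BJ)/def2-SVP in the gas phase, in electronic energy with zero-point energy, above the complex of the two partners. Enthalpy comes to a 21.4 kcal/mol barrier at ωB97M-V/def2-TZVP//B3LYP-D3(BJ)/def2-SVP in the gas phase, in enthalpy, above the complex of the two partners. Free energy with the Grimme treatment comes to a 24.2 kcal/mol barrier at ωB97M-V/def2-TZVP//B3LYP-D3(BJ)/def2-SVP in the gas phase, in free energy (low modes after Grimme, 1 atm), above the complex of the two partners. The two zeros can also be compared at the level of the geometries. Counted from the complex of the two partners the barrier in electronic energy at B3LYP-D3(BJ)/def2-SVP in the gas phase is 12.5 kcal/mol higher than counted from the separated molecules. Keep basis-set superposition in mind: with a double-zeta basis, partners that sit close use each other's basis functions, so the complex and the saddle point both come out a few kcal/mol too low relative to the separated molecules.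

The step ends in a ring. The path has a -42.3 kcal/mol reaction energy at ωB97M-V/def2-TZVP//B3LYP-D3(BJ)/def2-SVP in the gas phase, in electronic energy, between the minima at the two ends of the path. The geometry method gives a -37.7 kcal/mol reaction energy at B3LYP-D3(BJ)/def2-SVP in the gas phase, in electronic energy, between the minima at the two ends of the path. The two sides show a -51.2 kcal/mol reaction energy at ωB97M-V/def2-TZVP//B3LYP-D3(BJ)/def2-SVP in the gas phase, in electronic energy, between the separate, relaxed molecules of the two sides. The blind forecast of -41.0 kcal/mol for the reaction energy in electronic energy between the separate, relaxed molecules of the two sides at ωB97M-V/def2-TZVP//B3LYP-D3(BJ)/def2-SVP in the gas phase proved 10.2 kcal/mol too high.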